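I start with the drawing: `COC[N:3]=[N+:6]=[N-:5].Clc1cccc([C:9]#[N:7])c1>>COC[n:3]1[n:6][n:5][n:7][c:9]1-c1cccc(Cl)c1`. N3, one end of the azide chain, carries a methoxymethyl group. N6 stands in the middle of that chain, between N3 and N5. N5, the other end, bears no substituent. C9 is the carbon of the cyano group, and it carries a benzene ring with a chlorine meta to it. N7, the nitrogen of the cyano group, bears no substituent either.

Now I pair the ends. N3-C9 forms, and N5-N7 forms. That makes two new bonds, so N3, N6, N5, N7 and C9 close a ring of five atoms. Every atom of both molecules stays in the product.

The step drawn here, read from left to right, is a 1,3-dipolar cycloaddition of an organic azide to a cyano group.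

I want the height of the saddle point, and I have to pin down what that height means. Above what do I count it? Two molecules offer two starting points: the separated pair and the complex that they form. How far apart do those two lie? And what happens to the number when the geometries stay put and the level changes?

I fix my terms: energies are given in electronic energy at ωB97M-V/def2-TZVP//B3LYP-D3(BJ)/def2-SVP in the gas phase and a barrier is counted from the separated molecules, unless something else is named. The calculation gives a 23.7 kcal/mol barrier at ωB97M-V/def2-TZVP//B3LYP-D3(BJ)/def2-SVP in the gas phase, in electronic energy, above the separated molecules.

Now I change the starting point. The same saddle point carries a 28.9 kcal/mol barrier at ωB97M-V/def2-TZVP//B3LYP-D3(BJ)/def2-SVP in the gas phase, in electronic energy, above the complex of the two partners.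

Next I go to the level that produced the geometries, and I ask for the distance between the two zeros there. Counted from the complex of the two partners the barrier in electronic energy at B3LYP-D3(BJ)/def2-SVP in the gas phase is 7.0 kcal/mol higher than counted from the separated molecules. The depth of the complex is no sharp number here: in a double-zeta basis close partners borrow each other's basis functions, and that lowers both the complex and the transition state by a few kcal/mol against the separated molecules.

I keep the structures. Now I swap the level alone. One set of structures, the saddle point and the minima on both sides as optimised at B3LYP-D3(BJ)/def2-SVP, gives a barrier in electronic energy above the separated molecules in the gas phase of 19.0 kcal/mol at B3LYP-D3(BJ)/def2-SVP, 23.8 kcal/mol at M06-2X/6-311+G(d,p), 26.9 kcal/mol at M06-2X/def2-TZVP and 23.7 kcal/mol at ωB97M-V/def2-TZVP.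

I take the shifts one at a time. Set against B3LYP-D3(BJ)/def2-SVP, M06-2X/6-311+G(d,p)//B3LYP-D3(BJ)/def2-SVP raises the barrier, counted from the separated molecules, by 4.8 kcal/mol; both barriers are in electronic energy in the gas phase. Then I enlarge the basis of that functional. Set against B3LYP-D3(BJ)/def2-SVP, M06-2X/def2-TZVP//B3LYP-D3(BJ)/def2-SVP raises the barrier, counted from the separated molecules, by 7.9 kcal/mol; both barriers are in electronic energy in the gas phase.

That settles the saddle point, and I turn to the far end of the path, the closed ring. The step has a reaction energy of -22.8 kcal/mol at B3LYP-D3(BJ)/def2-SVP in the gas phase, in electronic energy, between the minima at the two ends of the path. It has a reaction energy of -26.2 kcal/mol at ωB97M-V/def2-TZVP//B3LYP-D3(BJ)/def2-SVP in the gas phase, in electronic energy, between the minima at the two ends of the path.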